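Two bonds have to form and one has to break in `Cl[Si:4]Cl.CC(C)C[SiH:2](C)C>>CC(C)C[Si:2](C)(C)[SiH:4](Cl)Cl`: Si4-Si2 and Si4-H2 form, and Si2-H2 breaks. The step drawn here, read from left to right, is an insertion of a silylene into the Si-H bond of a hydrosilane. Partner A is `Cl[Si:4]Cl`, which bears Si4, and partner B is `CC(C)C[SiH:2](C)C`, which bears Si2 and H2.

Si4 carries two chlorine atoms and has no other neighbour. Si2 carries two methyl groups, an isobutyl group and H2. In the drawn product Si4 holds both chlorine atoms, the former H2 and Si2, while Si2 keeps its three carbon groups. Both new bonds end on Si4, and H2 changes its silicon partner. Partner A brings no hydrogen of its own, so H2 in the product can only come from partner B.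

That leaves several things open. Does H2 cross from one silicon to the other in one event, or does the path pause at an intermediate on the way? What do the three bonds look like at the saddle point? Which partner hands over electrons? What does it cost to bring the two molecules into shape?

On the path itself, the path has a single stage. At the start, H2 is bonded to Si2 with an Si2-H2 distance of 1.54 Å at the reactant end of the path. The saddle point shows lengths of 2.44 Å for Si4-Si2 and 1.64 Å for Si4-H2 and 1.84 Å for Si2-H2 at the transition state. At the product the optimised structure has an Si4-Si2 distance of 2.36 Å at the product end of the path and an Si4-H2 distance of 1.49 Å.

The next question is the bonding at the saddle point. By bond order is meant the Wiberg bond order in the IAO basis, by charge the IAO charge, at B3LYP-D3(BJ)/def2-SVP. The saddle point carries a bond order of 0.58 for Si4-Si2 at the transition state, a bond order of 0.66 for Si4-H2 and a bond order of 0.27 for Si2-H2. At the transition state, Si4-H2 and Si2-H2 are about equally far along. The three forming and breaking bonds have made 62% of their change in bond order on average at the transition state, and this is a late transition state.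

Which partner hands over electrons? Partner B has given up 0.22 e of charge at the transition state, and partner A has taken up 0.22 e of charge at the transition state. On the orbital side, the gap from the HOMO of partner A to the LUMO of partner B at B3LYP-D3(BJ)/def2-SVP, 8.6 eV, is larger than the gap from the HOMO of partner B to the LUMO of partner A at B3LYP-D3(BJ)/def2-SVP, 4.8 eV.

Now the cost. What follows is electronic energy at ωB97M-V/def2-TZVP on geometries from B3LYP-D3(BJ)/def2-SVP in the gas phase, with each barrier counted from the separated molecules, wherever nothing else is named. What does it take to bend each partner into its saddle-point shape? The electronic distortion energy of partner A at B3LYP-D3(BJ)/def2-SVP in the gas phase, 0.5 kcal/mol, is smaller than that of partner B, 30.6 kcal/mol. Against that stands an electronic interaction energy of -20.6 kcal/mol between the two distorted partners at the transition state at B3LYP-D3(BJ)/def2-SVP in the gas phase.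

How high is the climb? The step has to pass a 12.0 kcal/mol barrier above the separated molecules, in electronic energy at ωB97M-V/def2-TZVP//B3LYP-D3(BJ)/def2-SVP in the gas phase. Where does the step end once the former H2 is on Si4? The calculation gives a reaction energy of -34.2 kcal/mol between the separate, relaxed molecules of the two sides, in electronic energy at ωB97M-V/def2-TZVP//B3LYP-D3(BJ)/def2-SVP in the gas phase.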